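`Brc1ccc(C[C:3]#[CH:1])cc1.C[B:6](Cl)[Cl:8]`

The bonds to be made are C1-B6 and C3-Cl8, and the bond to be broken is B6-Cl8, in the reaction `Brc1ccc(C[C:3]#[CH:1])cc1.C[B:6](Cl)[Cl:8]>>C[B:6](Cl)/[CH:1]=[C:3](/Cc1ccc(Br)cc1)[Cl:8]`. As drawn, from left to right, this step is a haloboration of an alkyne, boron and the halogen adding to one side over four centres. On the left stands a terminal alkyne: C1 carries one hydrogen, and C3 carries a methylene group that links it to a benzene ring with a bromine para to that methylene. Its partner is methylboron dichloride, in which B6 carries a methyl group, the chlorine Cl8 and a second chlorine. On the right stands a single molecule, an alkenyl borane. C1-C3, a triple bond in the alkyne, is a double bond in this product. Cl8 passes from B6 to C3, and C1 becomes the new partner of B6. At the double bond, C1 bears B6 and a hydrogen, while C3 bears Cl8 and the methylene group. As drawn, B6 and Cl8 stand cis across C1-C3, and B6 and the methylene group stand trans. Boron has three substituents on each side of the arrow: in the product they are the methyl group, a chlorine and C1. Reaction energies are differences between the separate, relaxed molecules of the two sides; the energies are electronic, in the gas phase; only the level of the energy changes: the geometries are those of B3LYP-D3(BJ)/def2-SVP. At B3LYP-D3(BJ)/def2-SVP this step's reaction energy is -22.0 kcal/mol; at ωB97M-V/def2-TZVP it is -18.0 kcal/mol: the reaction energy shifts by +4.0 kcal/mol. For this class (62 counted steps), shifts run from +2.6 kcal/mol to +4.3 kcal/mol in eight cases of ten, with a median of +3.8 kcal/mol; this step, one of those counted, lies inside that span. For a further step of this class, its reaction energy at B3LYP-D3(BJ)/def2-SVP plus 3.8 kcal/mol stands for the one at ωB97M-V/def2-TZVP, usually to within 1.2 kcal/mol, as far as that span reaches from the median; that margin is on the change of level alone. On this step: -22.0 kcal/mol plus 3.8 kcal/mol gives -18.2 kcal/mol; at ωB97M-V/def2-TZVP the calculation gives -18.0 kcal/mol; the difference, 0.2 kcal/mol, is inside the margin.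

How often such an estimate holds was counted on some computed cases of the class; for further cases it may hold less often.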